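What can be read off the drawing before any energy is known? In `N#C/[CH:7]=[CH:4]/C(F)(F)F` the alkene carbon C7 bears a cyano group and C4 bears a trifluoromethyl group. In `FC(F)(F)[C:5](=[O:10])[O:9][OH:3]` the carbon C5 bears a second trifluoromethyl group, and O3 is the end oxygen that carries H3. The new bonds are C7-O3 and C4-O3, which close the ring of `N#C[C@H:7]1[O:3][C@@H:4]1C(F)(F)F`. O3-O9 breaks. H3 leaves O3 for O10, so the other product is `O=C(O)C(F)(F)F`.

How high should the climb be? The forecaster reasoned that both groups on the alkene pull electrons away, so that the double bond would be a poor partner for an electrophilic oxygen and the barrier would go up. It thought that the trifluoromethyl group of the peracid would sharpen that oxygen and improve the departing acid fragment, which should take part of the rise back. For the reaction energy the forecaster argued that a weak oxygen-oxygen bond and a pi bond would be traded for two strong carbon-oxygen bonds, so a strongly exothermic step was expected.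

Which convention has to be fixed before a number means anything? Here it is: what follows is electronic energy at ωB97M-V/def2-TZVP on geometries from B3LYP-D3(BJ)/def2-SVP in the gas phase wherever nothing else is named, with each barrier counted from the separated molecules. For the saddle point the calculation finds a barrier of 29.1 kcal/mol in electronic energy above the separated molecules at ωB97M-V/def2-TZVP//B3LYP-D3(BJ)/def2-SVP in the gas phase. On that height, the blind forecast of 24.0 kcal/mol for the barrier in electronic energy above the separated molecules at ωB97M-V/def2-TZVP//B3LYP-D3(BJ)/def2-SVP in the gas phase lies 5.1 kcal/mol under the calculated value. The two sides are separated by a -48.4 kcal/mol reaction energy in electronic energy between the separate, relaxed molecules of the two sides at ωB97M-V/def2-TZVP//B3LYP-D3(BJ)/def2-SVP in the gas phase. The blind forecast of -52.0 kcal/mol for the reaction energy in electronic energy between the separate, relaxed molecules of the two sides at ωB97M-V/def2-TZVP//B3LYP-D3(BJ)/def2-SVP in the gas phase lies 3.6 kcal/mol under the calculated value.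

What does the kind of energy do to the same saddle point? With vibrations in their ground state, going from electronic energy to electronic energy with zero-point energy at B3LYP-D3(BJ)/def2-SVP in the gas phase moves the barrier, counted from the separated molecules, by 0.3 kcal/mol, which counts as about the same. The enthalpy of activation is the gap in heat content between saddle point and starting molecules, thermal energy included. Computed, going from electronic energy to enthalpy at B3LYP-D3(BJ)/def2-SVP in the gas phase moves the barrier, counted from the separated molecules, by 0.4 kcal/mol, which counts as about the same. Next comes a barrier of 40.6 kcal/mol in free energy (harmonic, 1 atm) above the separated molecules at ωB97M-V/def2-TZVP//B3LYP-D3(BJ)/def2-SVP in the gas phase. With the other treatment of low modes one has a barrier of 42.3 kcal/mol in free energy (low modes after Grimme, 1 atm) above the separated molecules at ωB97M-V/def2-TZVP//B3LYP-D3(BJ)/def2-SVP in the gas phase. The change of standard state leaves a barrier of 40.4 kcal/mol in free energy (low modes after Grimme, 1 M) above the separated molecules at ωB97M-V/def2-TZVP//B3LYP-D3(BJ)/def2-SVP in the gas phase.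

What do other levels say on the same geometries? Side by side, keeping the structures of the saddle point and of the minima on both sides as B3LYP-D3(BJ)/def2-SVP gave them, the barrier in electronic energy above the separated molecules in the gas phase is 15.2 kcal/mol at B3LYP-D3(BJ)/def2-SVP, 18.6 kcal/mol at B3LYP-D3(BJ)/def2-TZVP, 21.3 kcal/mol at PBE0-D3(BJ)/def2-TZVP, 28.8 kcal/mol at ωB97X-D/def2-TZVP and 29.1 kcal/mol at ωB97M-V/def2-TZVP. And a surrounding medium? As one case, going from the gas phase to the SMD (solvation model based on density) continuum model of acetonitrile at B3LYP-D3(BJ)/def2-SVP, in electronic energy, moves the barrier, counted from the separated molecules, by 0.4 kcal/mol, which counts as about the same, and as another, going from the gas phase to the SMD (solvation model based on density) continuum model of toluene at B3LYP-D3(BJ)/def2-SVP, in electronic energy, moves the barrier, counted from the separated molecules, by 0.4 kcal/mol, which counts as about the same.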